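At the reactant end of the path stands `ON=[C:9]=[CH:4][OH:8]`. C4 carries a hydrogen, H4, and the hydroxyl oxygen O8. Its neighbour C9 is doubly bonded to C4 on one side and to the nitrogen of the oxime-type end on the other, and C9 has no hydrogen of its own.

The product is `[H]/[O+:8]=[C-:4]\[CH:9]=N\O`. There the former H4 sits on C9, and C4 is left with only two neighbours, C9 and O8, drawn with a negative formal charge next to a positive one on O8. So the step is the move of one hydrogen from a carbon to the adjacent carbon. C9-H4 forms and C4-H4 breaks. As drawn, C4-O8 rises to a double bond and C4-C9 drops to a single bond. The three reacting atoms C4, H4 and C9 make a ring of three atoms at the transition state.

Three things are open. How is the hydrogen placed between its two carbons at points along the way? Where on the path does the transition state lie? How high is the barrier?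

Two conventions are needed to follow the path. For the bonds, bond orders are Wiberg bond orders in the IAO basis. For the energies, energies are given in electronic energy at B3LYP-D3(BJ)/def2-SVP in the gas phase, unless something else is named, and a barrier is counted from the minimum at the reactant end of the path.

Does the path run through in one go, or does it pause somewhere? According to the calculation, the path has a single stage.

Where does H4 stand on the reactant side of the top, and what is the energy there? The two things to look at are the distance from H4 to the carbon it is bound to and the distance to the carbon it is heading for. The calculation finds that at 21% of the stretch of the path in which the bonds change the electronic energy at B3LYP-D3(BJ)/def2-SVP in the gas phase is 45.8 kcal/mol above the minimum at the reactant end of the path, with C9-H4 at 1.58 Å (bond order 0.13), C4-H4 at 1.20 Å (0.75).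

Next comes the question of the crossover for each of the two bonds to H4. For the old bond, the calculation gives that C4-H4 is half changed at 44% of the stretch of the path in which the bonds change. For the new bond, C9-H4 is half changed at 49% of that stretch.

Where is the top of the path? In the calculation, the transition state comes at 50% of that stretch, and judged by how far the bond changes have come, the transition state is central.

How high is that top? The calculation gives a barrier of 60.7 kcal/mol in electronic energy above the minimum at the reactant end of the path at B3LYP-D3(BJ)/def2-SVP in the gas phase. A single-point energy on the same geometries gives a barrier of 60.8 kcal/mol in electronic energy above the minimum at the reactant end of the path at ωB97M-V/def2-TZVP//B3LYP-D3(BJ)/def2-SVP in the gas phase.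

What remains is the product side. The hydrogen is now to be looked for close to C9, and the energy there tells how the two-coordinate C4 of the product region stands against the starting minimum. The calculation finds that at 95% of the stretch of the path in which the bonds change the electronic energy at B3LYP-D3(BJ)/def2-SVP in the gas phase is 47.5 kcal/mol above the minimum at the reactant end of the path, with C9-H4 at 1.14 Å (bond order 0.82), C4-H4 at 1.84 Å (0.08).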